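The question is how high the barrier of the step `C=C[CH2:7][NH:4][C:2](C)(C)[CH2:5]C>>C=C/[CH:7]=[NH+:4]/[C-:2](C)C.C[CH3:5]` lies and what its transition state looks like.

The forecaster pictured a fragmentation in one motion: the ethyl group would leave C2 and the hydrogen on C7 would pass to C5. In the reactant, C2 bears two methyl groups and an ethyl group attached through C5, and N4 joins C2 to C7, which bears a vinyl group. The drawn products are ethane and `C=C/[CH:7]=[NH+:4]/[C-:2](C)C`, with a positive charge on N4 and a negative charge on C2. The forecaster reasoned that the hydrogen transfer would run through a cramped cyclic array of H7, C7, N4, C2 and C5. It argued that the electrons of C2-C5 would stay on C2 and, mistakenly, that those of C7-H7 would go toward a new carbon-nitrogen double bond; in that scheme they would have to form C5-H7, with the N4 lone pair supplying the new π bond. The forecaster judged that the separated charges would leave the step uphill, although the vinyl group should help somewhat. Each of these burdens should add to the barrier, and the forecaster concluded that the saddle point would sit close to the products. It expected C2-C5 to be heavily stretched there and H7 to be more than midway gone from C7, which would make the transition state late.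

The calculation now takes over. For the energies, barriers are counted from the minimum at the reactant end of the path; unless something else is named they are given in electronic energy, in the gas phase, at ωB97M-V/def2-TZVP//B3LYP-D3(BJ)/def2-SVP. The step as drawn costs a 37.9 kcal/mol reaction energy in electronic energy between the minima at the two ends of the path at ωB97M-V/def2-TZVP//B3LYP-D3(BJ)/def2-SVP in the gas phase. The saddle point demands a barrier of 79.6 kcal/mol in electronic energy above the minimum at the reactant end of the path at ωB97M-V/def2-TZVP//B3LYP-D3(BJ)/def2-SVP in the gas phase. The blind forecast of 70.0 kcal/mol for the barrier in electronic energy above the minimum at the reactant end of the path at ωB97M-V/def2-TZVP//B3LYP-D3(BJ)/def2-SVP in the gas phase was 9.6 kcal/mol too low.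

The optimised structure at the top of the climb has a single imaginary frequency of 1392i cm-1, and the path runs in one stage. Turning to its geometry, the reactant has a C2-C5 distance of 1.55 Å at the reactant end of the path, and the saddle point has a C2-C5 distance of 2.43 Å at the transition state. The forecast of 2.30 Å for C2-C5 was 0.13 Å too short, which counts as a hit. For the hydrogen in transit, the reactant shows a C7-H7 distance of 1.11 Å at the reactant end of the path, and the saddle point shows a C7-H7 distance of 1.36 Å at the transition state. The forecast of 1.50 Å for C7-H7 was 0.14 Å too long. On the receiving side, the saddle point has a C5-H7 distance of 1.47 Å, and the path ends at a C5-H7 distance of 1.10 Å at the product end of the path. In the imaginary mode, C5-H7 makes up 53% of the stretching of the three forming and breaking bonds in the imaginary mode, and C7-H7 makes up 46% of the stretching of the three forming and breaking bonds in the imaginary mode. C2-C5 makes up 0% of the stretching of the three forming and breaking bonds in the imaginary mode.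

How far has each bond come? Here bond orders are Wiberg bond orders in the IAO basis and charges are IAO charges, at B3LYP-D3(BJ)/def2-SVP. The saddle point carries C5-H7 with a bond order of 0.43 at the transition state, C2-C5 with a bond order of 0.33 and C7-H7 with a bond order of 0.51. Beside them stands C2-N4 with a bond order of 1.32. The atom receiving the hydrogen shows a charge of -0.24 e on C5 at the reactant end of the path, and then a charge of -0.42 e on C5 at the transition state. Of the two breaking bonds, C2-C5 has covered 66% of the way to its product bond order, and C7-H7 has covered 45% of the way to its product bond order. C5-H7 has covered 45% of the way to its product bond order. C2-C5 is further along than C7-H7 at the transition state. On average the three forming and breaking bonds stand at 52% of their change in bond order at the transition state, with a synchronicity of 0.87 at the transition state. As to the look of the saddle point as a whole, the blind forecast that the transition state would be late does not hold: this is a central transition state.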